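`C[O:2][C@H:5](C)[C:6](N)(N)[CH3:1]`

Which bonds have to be made and broken, between the labelled atoms C1, O2, C5 and C6, in `C[O:2][C@H:5](C)[C:6](N)(N)[CH3:1]>>C[O:2][C:6](N)(N)[CH:5](C)[CH3:1]`? A class here gathers steps in which the same bonds change; in this step a carbon-carbon bond forms, a carbon-oxygen bond forms, a carbon-carbon bond breaks and a carbon-oxygen bond breaks; its fellow members are steps that start from one molecule, from two public data sets, recomputed here. In the steps of one class the same bonds change and the same ones share an atom; the members have at most 10 non-hydrogen atoms.

Start with the reactant and read it atom by atom. It is one open-chain molecule without formal charges, and at its centre stand two bonded carbons, C5 and C6. What does C5 carry? It has a hydrogen, an unlabelled methyl group and the oxygen O2, and the drawing gives it a defined configuration as a stereocentre. O2 bears a methyl group of its own, which makes it the oxygen of a methoxy group. What does C6 carry? It has two amino groups and the methyl carbon C1, and with C5 that completes its four bonds.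

Now, which bonds change? Two bonds break: C5-O2 and C6-C1. Two bonds form: C5-C1 and C6-O2. Each of the four reacting atoms therefore has a part in two of the changing bonds. What do these atoms make at the saddle point? There, C1, C5, O2 and C6 form a ring of four atoms.

And what is new in the product? C6 now bears the methoxy oxygen beside its two amino groups, while C5 bears two methyl groups and a hydrogen, and the drawing marks no stereocentre there.

One level throughout, B3LYP-D3(BJ)/def2-SVP, geometries and harmonic frequencies included; 298.15 K, an ideal gas at 1 atm; in this class one molecule passes through the saddle point; each barrier is taken from the minimum at the reactant end of the path. Three terms lead from the electronic barrier to the free energy of activation: zero-point energy, thermal enthalpy, and minus the temperature times the entropy, each as a change. For this step the calculation gives 83.7 kcal/mol in electronic energy and 76.7 kcal/mol in free energy: its correction is -7.0 kcal/mol. 92 steps counted for the class: a median correction of -4.9 kcal/mol, four in five between -6.5 kcal/mol and -2.4 kcal/mol; this step's correction lies under that range. To estimate a further step of this class, take 4.9 kcal/mol off its electronic barrier and expect to be within 2.5 kcal/mol, as for at least four in five counted steps. Here: 78.8 kcal/mol with the median correction, 76.7 kcal/mol by the calculation: 2.1 kcal/mol apart, inside the margin; the margin is the longer of that range's two sides from the median, so a step beyond the end nearer the median can still lie inside it.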